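Which bonds have to be made and broken in `N#Cc1cccc([C@:6]2(C(F)(F)F)[CH2:1][C:7](=O)[O:8]2)c1>>N#Cc1cccc([C:6](C(F)(F)F)=[CH2:1])c1.O=[C:7]=[O:8]`, and what is each molecule on the two sides?

The step drawn here, read from left to right, is a loss of carbon dioxide from a beta-lactone ([2+2] cycloreversion to an alkene).

Two bonds break, C1-C7 and C6-O8. C1-C6 rises to a double bond, and O8-C7 rises to a double bond; no atom takes a partner that it lacked on the left.

Now take the molecules in turn. The molecule on the left is a lactone with a four-membered ring. In that ring, C6 is bonded to C1, C1 to C7, C7 to O8, and O8 back to C6. C1 is a methylene carbon with two hydrogens. C7 is the carbonyl carbon of the lactone, and its carbonyl oxygen carries no label. C6 has no hydrogen: its two bonds outside the ring go to a trifluoromethyl group and to a benzene ring, and that benzene ring has a cyano group in the meta position relative to C6. C6 is also drawn as a stereocentre, with its configuration specified.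

On the right stand two separate molecules. One is an alkene whose methylene end is C1; its other alkene carbon, C6, keeps the trifluoromethyl group and the cyano-bearing benzene ring, and it is drawn with no stereocentre. The other molecule is carbon dioxide, in which C7 carries O8 and the unlabelled oxygen.

One set of geometries, optimised at B3LYP-D3(BJ)/def2-SVP, serves both levels; the energies are electronic, in the gas phase; a reaction energy is the difference between the separate, relaxed molecules of the two sides. From M06-2X/def2-TZVP to ωB97M-V/def2-TZVP this step's reaction energy goes from -11.7 kcal/mol to -9.7 kcal/mol; the shift is +2.0 kcal/mol. Within the class, over 172 counted steps, the shift has a median of +1.9 kcal/mol, eight of ten from +1.2 kcal/mol to +2.3 kcal/mol; among those counted, this step lies inside that span. Given a further step of the class, add 1.9 kcal/mol to its reaction energy at M06-2X/def2-TZVP to estimate the one at ωB97M-V/def2-TZVP; the margin is 0.7 kcal/mol, as far as that span reaches from the median; the margin is on the shift between the two levels alone, not on how accurate either level is. On this step: -11.7 kcal/mol plus 1.9 kcal/mol gives -9.8 kcal/mol; the calculation at ωB97M-V/def2-TZVP has -9.7 kcal/mol; the difference, 0.1 kcal/mol, is inside the margin.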